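Which way round does the nitrile oxide `[O-][N+]#CCl` add across the double bond of `COC1=CCCCC1`, and how do the two transition states differ?

In `CO[C:3]1=[CH:4]CCCC1` the methoxy group sits on C3, which also carries a ring carbon, while C4 at the other end of the double bond carries one hydrogen and a ring carbon. Both alkene carbons belong to a six-membered ring. In `Cl[C:8]#[N+:9][O-:5]` the chlorine sits on C8, C8 is triply bonded to N9, and N9 carries O5, with a formal positive charge on N9 and a formal negative charge on O5.

Either orientation forms two bonds and closes a new ring of five atoms: O5, N9, C8 and the two alkene carbons. On both paths C4-C3 drops to a single bond and C8-N9 drops to a double bond. What differs is the pairing of the ends. The methoxy-bearing carbon at oxygen path, `Cl[C:8]#[N+:9][O-:5].CO[C:3]1=[CH:4]CCCC1>>CO[C@:3]12CCCC[C@H:4]1[C:8](Cl)=[N:9][O:5]2`, forms C8-C4 and O5-C3. The methoxy-bearing carbon at carbon path, `Cl[C:8]#[N+:9][O-:5].CO[C:3]1=[CH:4]CCCC1>>CO[C@:3]12CCCC[C@H:4]1[O:5][N:9]=[C:8]2Cl`, forms C8-C3 and O5-C4.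

The forecaster reasoned that the methoxy group would push electron density through the double bond onto C4. It thought that the chlorine would make C8 a still better electrophile. From that picture C8 should bond to C4, and O5 should be left to bond to C3, where the methoxy lone pair could stabilise the emerging positive character. The forecaster argued that the fully substituted C3 would tolerate the small oxygen end of the dipole more readily than the chlorine-bearing C8. The forecaster expected that the methoxy-bearing carbon at oxygen path would have the lower barrier, and it reasoned that the gap would be a clear one.

Energies are given in electronic energy at ωB97M-V/def2-TZVP//B3LYP-D3(BJ)/def2-SVP in the gas phase, unless something else is named, and a barrier is counted from the separated molecules. On the order of the two barriers, the blind forecast that the methoxy-bearing carbon at oxygen path would have the lower barrier holds: the barrier in electronic energy above the separated molecules at ωB97M-V/def2-TZVP//B3LYP-D3(BJ)/def2-SVP in the gas phase on the methoxy-bearing carbon at oxygen path, 10.2 kcal/mol, is lower than that on the methoxy-bearing carbon at carbon path, 12.8 kcal/mol. The blind forecast of 4.0 kcal/mol for the gap by which the methoxy-bearing carbon at oxygen path would lie below the other, both barriers taken in electronic energy above the separated molecules at ωB97M-V/def2-TZVP//B3LYP-D3(BJ)/def2-SVP in the gas phase, came out 1.4 kcal/mol too large, which counts as a hit.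

In the calculation, the barrier in electronic energy above the separated molecules at ωB97M-V/def2-TZVP//B3LYP-D3(BJ)/def2-SVP in the gas phase of the methoxy-bearing carbon at oxygen path lies 2.6 kcal/mol below that of the methoxy-bearing carbon at carbon path. The methoxy-bearing carbon at oxygen path is favoured over the methoxy-bearing carbon at carbon path, of the paths computed. For comparison, the barrier in electronic energy above the separated molecules at B3LYP-D3(BJ)/def2-SVP in the gas phase on the methoxy-bearing carbon at carbon path, 6.5 kcal/mol, is higher than that on the methoxy-bearing carbon at oxygen path, 4.1 kcal/mol. Turning to the products, the reaction energy in electronic energy between the separate, relaxed molecules of the two sides at ωB97M-V/def2-TZVP//B3LYP-D3(BJ)/def2-SVP in the gas phase on the methoxy-bearing carbon at oxygen path, -64.8 kcal/mol, is lower than that on the methoxy-bearing carbon at carbon path, -57.1 kcal/mol.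

Next come the two saddle points, where the reacting atoms form a ring of five atoms. The charges are IAO charges and the bond orders are of Wiberg's kind, in the IAO basis, at B3LYP-D3(BJ)/def2-SVP. On the path that joins O5 to C3, the optimised structure has C8-C4 at 2.28 Å and O5-C3 at 2.75 Å at the transition state of the methoxy-bearing carbon at oxygen path. The two alkene carbons there show a charge of -0.20 e on C4 and a charge of 0.23 e on C3. The rival saddle point has C8-C3 at 2.25 Å and O5-C4 at 2.39 Å at the transition state of the methoxy-bearing carbon at carbon path. Its alkene carbons show a charge of 0.20 e on C3 and a charge of -0.16 e on C4. The transition state is early in both paths.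

Turning to C8, the charge on C8 at the transition state of the methoxy-bearing carbon at carbon path, -0.09 e, is more negative than that at the transition state of the methoxy-bearing carbon at oxygen path, -0.06 e. At the oxygen atom, the charge on O5 at the transition state of the methoxy-bearing carbon at carbon path, -0.33 e, is more positive than that at the transition state of the methoxy-bearing carbon at oxygen path, -0.39 e.

Does the charge on O5 at the transition state go along with the barrier here?

In this pair the lower barrier in electronic energy above the separated molecules at ωB97M-V/def2-TZVP//B3LYP-D3(BJ)/def2-SVP in the gas phase goes with the more negative charge on O5 at the transition state.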